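`c1c(C(N/N=C/c2c(OC[CH:9]=[CH2:2])[c:8]c(cc2)Cl)=O)ccnc1`

The bonds to watch are C2-C8 and C2-C9, and here is the step as drawn: `c1c(C(N/N=C/c2c(OC[CH:9]=[CH2:2])[c:8]c(cc2)Cl)=O)ccnc1>>[CH:9]1[CH2:2][c:8]2c(c(/C=N/NC(c3ccncc3)=O)ccc2Cl)OC1`. What has to be made? C2-C8 forms, joining the terminal carbon of the allyl group to the ring carbon C8. What has to go? C2-C9 becomes single, and as drawn nothing breaks outright. The step is a closure of a six-membered ring by an aryl radical onto an allyl group. Now look at the neighbours. C8 has an open valence and bears no hydrogen; its two ring neighbours carry the chlorine and the ether oxygen. C9 bears one hydrogen and the methylene group bound to that oxygen, and C2 is a methylene end. In the product the open valence stands on C9. What do you ask next? How far apart are C2 and C8 in the transition state, and how long is the double bond there? The computation yields C2-C8 of length 2.35 Å in the transition state, beside C2-C8 at 1.51 Å at the end of the path. And the carbon-carbon double bond of the allyl group? Compare C2-C9 measuring 1.32 Å in the path's first minimum, C2-C9 measuring 1.34 Å in the transition structure and C2-C9 measuring 1.48 Å at the product end. How large is the barrier, then? Before you answer that, one convention: barriers start from the minimum on the reactant side, in gas-phase free energy (1 atm, 298 K, low modes treated after Grimme). Behind both energies and geometries stands a neural network potential named OrbMol v2. The step has to clear a 6.7 kcal/mol barrier. And where does it finish? The step comes with a -38.8 kcal/mol reaction energy, between the path's two minima. The barrier comes from one starting conformer. The potential approximates ωB97M-V in def2-TZVPD.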